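`CC(C)(c1ccco1)[C:2]#[CH:5].C[BH:4]C>>CC(C)(c1ccco1)/[CH:2]=[CH:5]/[B:4](C)C`

`CCOC(C)(C)[C:2]#[CH:5].C[BH:4]C>>CCOC(C)(C)/[CH:2]=[CH:5]/[B:4](C)C`

One class holds both reactions shown: taken from left to right as drawn, either one is a hydroboration of an alkyne by a free monomeric borane, boron and hydrogen adding to one side over four centres.

Same in the 2-furyl member and the ethoxy member: the left-hand side holds dimethylborane, with B4 carrying H4 and two methyl groups, plus a terminal alkyne whose inner carbon C2 is bonded to a saturated carbon with two methyl groups on it. The right-hand side of each is one molecule, an alkenylborane. The same bonds change in both. New on the right-hand side are C5-B4 and C2-H4. Gone is B4-H4. C5-C2 is drawn triple on the left-hand side and double on the right-hand side. On the right-hand side, then, C5 holds its own hydrogen and the dimethylboryl group, and C2 holds the former H4 and the saturated carbon. The one change of group is on that saturated carbon: the 2-furyl member has a furan ring joined there through the ring carbon next to the ring oxygen, and the ethoxy member has an ethoxy group joined through its oxygen. On both sides of each reaction the group stands on that carbon, next to C2, and it is bonded to no atom whose bonds change.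

One definition serves both members: right-hand side less left-hand side, taken between the separate, relaxed molecules of the two sides; lower means more negative or less positive, and a lower member is named only where the two differ by more than 1.0 kcal/mol; the four numbers rest on the structures optimised at B3LYP-D3(BJ)/def2-SVP, on which the harmonic frequencies are computed at the same level; the level B3LYP-D3(BJ)/def2-SVP and the gas phase are common to the four reaction energies; each free energy is that of ideal gases at 1 atm and 298.15 K; two molecules end as one in both reactions: translation and rotation are given up for vibration, a loss of entropy that the free energy counts and the electronic energy does not. The 2-furyl member has a reaction energy of -54.9 kcal/mol in electronic energy, the ethoxy member one of -55.3 kcal/mol: too close to call, the difference being 0.4 kcal/mol. In free energy the 2-furyl member shows a reaction energy of -39.0 kcal/mol, the ethoxy member one of -40.4 kcal/mol; the difference comes to 1.4 kcal/mol, and the lower value belongs to the ethoxy member. The ethoxy member's reaction energy less the 2-furyl member's equals the energy of an exchange on paper, in which the ethoxy member's reaction runs forwards and the 2-furyl member's backwards. On going from electronic energy to free energy the reaction energy of the 2-furyl member shifts by +15.9 kcal/mol, the one of the ethoxy member by +14.9 kcal/mol; that takes the difference from -0.4 kcal/mol to -1.4 kcal/mol: a change of 1.0 kcal/mol. Within the class (75 counted pairs from 50 reactions), a pair's difference changes by a median of 0.5 kcal/mol, against 15.7 kcal/mol for a reaction energy alone, both as sizes; in eight pairs out of ten the change is 0.8 kcal/mol or less; a lower member is named in electronic energy in 50 pairs; in free energy that member stays lower in 47, gives way in none, and the call is too close in 3; the pairs counted for the class include this pair. For one more pair from the class, the difference in electronic energy serves as the estimate in free energy, to within 0.8 kcal/mol eight times out of ten; of the 50 ranked pairs the ranking survives in 47; one reaction energy alone shifts by 15.7 kcal/mol in the median, at least double the 0.5 kcal/mol of a difference; the 0.8 kcal/mol reflects how the differences scatter, not how accurate the harmonic treatment is. For this pair the rule is off by 1.0 kcal/mol, a miss outside the 0.8 kcal/mol that covers eight pairs in ten; the call is too close in electronic energy; in free energy the lower reaction energy belongs to the ethoxy member.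

How often such an estimate holds was counted on some computed cases of the class; for further cases it may hold less often.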